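In `C[N-:6][N+:9]#[C:2]C(F)(F)F` a chain of three reacting atoms runs N6, N9, C2: a methyl group stands on N6, a trifluoromethyl group on C2, and N9 carries no group of its own. As drawn, N6 bears the formal negative charge, N9 the formal positive one, and C2-N9 is a triple bond. In `C[C:3]#[C:4]CO` the triple bond is C3-C4, with a methyl group on C3 and a hydroxymethyl group on C4.

Which end of the chain meets which end of the triple bond? The product `C[n:6]1[n:9][c:2](C(F)(F)F)[c:3](C)[c:4]1CO` settles that: C2 is bonded to C3, and N6 is bonded to C4. The carbon with the trifluoromethyl group therefore stands next to the carbon with the methyl group, and the hydroxymethyl carbon stands next to the nitrogen with its methyl group.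

What does the drawn change amount to? Two bonds form, C2-C3 and N6-C4, and none breaks, so the chain and the triple bond close into a ring of five atoms, N6, N9, C2, C3 and C4, with N9 the one ring atom that carries no group. C2-N9 and C3-C4, triple as drawn in the reactants, are ring bonds in the product, and so is N9-N6. The formal charges on N6 and N9 are gone from the product, and the hydroxyl group stays as it was.

How is the step built? C2-C3 and N6-C4 form in the same step, and at the transition state the reacting atoms form a ring of five atoms.

How high is the saddle point of this step?

Each number in a solvent rests on single points at the gas-phase geometries, in electronic energy at B3LYP-D3(BJ)/def2-SVP, and is set against the gas phase; the barrier is counted from the complex of the two partners; up to 0.5 kcal/mol counts as about the same. The calculation gives a barrier of 9.9 kcal/mol in the gas phase for this step. With the conductor-like model, acetonitrile raises the barrier by 1.0 kcal/mol; toluene raises it by 0.5 kcal/mol: the second counts as about the same as in the gas phase. With SMD, acetonitrile raises the barrier by 1.5 kcal/mol; toluene raises it by 1.1 kcal/mol. For toluene SMD leaves the barrier 0.6 kcal/mol above the conductor-like model's, the larger of the two gaps between the models.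

Which atoms does the step work on?

Charges are IAO charges. The labelled atoms are N6, N9 and C2 of the chain and C3 and C4 of the triple bond, and at them C2-C3 and N6-C4 form, while C2-N9, C3-C4 and N9-N6 are ring bonds in the product. The labelled atoms bear 0.20 e less charge, whatever its sign, at the transition state than at the reactant end of the path. Take 100 steps computed alike whose labelled atoms bear over 0.10 e less charge, signs aside, at the transition state: acetonitrile in the conductor-like model lowers the barrier in 31 of them, leaves it about the same in 36 and raises it in 33; this step is among the 33 with the higher barrier; in SMD acetonitrile raises this step's barrier.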